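Bonds to make and break, by atom label, all read off this drawing: `C/[N:8]=[N+:6](\C)[N-:1]c1ccccc1F.Br[C:2]#[CH:7]>>C[N:8]1[N:6](C)[N:1](c2ccccc2F)[CH:7]=[C:2]1Br`. The step drawn here, read from left to right, is a 1,3-dipolar cycloaddition of an azimine to an alkyne. Two bonds form, N8-C2 and N1-C7, and the drawing has no bond that disappears outright. Start with `C/[N:8]=[N+:6](\C)[N-:1]c1ccccc1F`: an open chain of three nitrogens, N8, N6, N1 in that sequence. N8 carries a methyl group and is double-bonded to N6. N6 carries the other methyl group and the formal positive charge. N1 carries the formal negative charge and an aryl ring, with a fluorine on the ring carbon next to the one bonded to N1. The partner, `[CH:7]#[C:2]Br`, is a two-carbon alkyne: C2 carries bromine, C7 carries hydrogen, and C2-C7 is the triple bond. The labels fix the pairing of the ends: the methyl-bearing terminus N8 bonds to the bromine-bearing C2, and the aryl-bearing terminus N1 bonds to the hydrogen-bearing C7. In `C[N:8]1[C:2](Br)=[CH:7][N:1](c2ccccc2F)[N:6]1C` the three nitrogens and the two carbons make a five-membered ring. N8-N6 drops to a single bond. C2-C7 is a double bond in the product. The drawn product has no formal charges, and each of N8, N6 and N1 has three single bonds. The zero of every barrier is the separated molecules; barriers are told in electronic energy, at B3LYP-D3(BJ)/def2-SVP; a solvent model enters by single points alone, on the geometries optimised in the gas phase. The barrier of this step is 9.7 kcal/mol in the gas phase, 12.2 kcal/mol in a conductor-like polarizable continuum model of acetonitrile; that makes a shift of +2.5 kcal/mol. In the class as counted, 406 steps, this change of medium moves the barrier by +3.6 kcal/mol in the median; +1.4 kcal/mol to +5.9 kcal/mol covers eight of ten steps; this step, itself counted, lies within that span. Where a further step of this class comes in, the class's rule gives that step's barrier in the conductor-like model of acetonitrile as the one in the gas phase plus 3.6 kcal/mol, the margin being 2.3 kcal/mol, the farthest that the span runs from its median; that margin is on the change of medium alone; with 2.3 kcal/mol of margin on 3.6 kcal/mol, eight cases of ten share the sign of the shift, while its size runs from +1.4 kcal/mol to +5.9 kcal/mol. Taking this step as the case, 9.7 kcal/mol plus 3.6 kcal/mol is 13.3 kcal/mol; in the conductor-like model of acetonitrile the calculation finds 12.2 kcal/mol, so that 1.1 kcal/mol lies between the two, inside the margin; had nothing been added, 2.5 kcal/mol would lie between the two.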